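Two bonds have to be made in `Br[C:4]([CH:3]=[CH2:7])=[CH2:2].O=[N+]([O-])c1ccc(C[CH:6]=[O:8])cc1>>O=[N+]([O-])c1ccc(C[C@@H:6]2[CH2:7][CH:3]=[C:4](Br)[CH2:2][O:8]2)cc1`: C7-C6 and C2-O8. No bond has to break outright. C7 and C2 are the two methylene ends of the diene `[CH2:7]=[CH:3][C:4](=[CH2:2])Br`, and the bromine sits on C4. C6 and O8 are the carbon and oxygen of the aldehyde group in `[O:8]=[CH:6]Cc1ccc([N+](=O)[O-])cc1`, whose carbon carries the benzyl arm with the nitro group. As drawn, C6-O8 drops to a single bond, C7-C3 drops to a single bond, C4-C2 drops to a single bond and C3-C4 rises to a double bond. The product has a ring of six atoms, with the bromine still on C4.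

The step drawn here, read from left to right, is a hetero-Diels-Alder reaction of a diene with a heterodienophile.

The saddle point and the minima on both sides were optimised at B3LYP-D3(BJ)/def2-SVP, and every other level here is a single point on those geometries. At the saddle point the reacting atoms form a ring of six atoms, and the shape is endo. How high is the barrier, and what does the step release? How far do those numbers differ from level to level?

Energies are given in electronic energy at B3LYP-D3(BJ)/def2-SVP in the gas phase and a barrier is counted from the separated molecules, unless something else is named. For the geometry's own level, the calculation has a 16.8 kcal/mol barrier in electronic energy above the separated molecules at B3LYP-D3(BJ)/def2-SVP in the gas phase. The whole step comes out with a -30.0 kcal/mol reaction energy in electronic energy between the separate, relaxed molecules of the two sides at B3LYP-D3(BJ)/def2-SVP in the gas phase.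

On the same geometries, the step has a 20.3 kcal/mol barrier in electronic energy above the separated molecules at M06-2X/6-31G(d)//B3LYP-D3(BJ)/def2-SVP in the gas phase. The two ends of the step stand at a -36.4 kcal/mol reaction energy in electronic energy between the separate, relaxed molecules of the two sides at M06-2X/6-31G(d)//B3LYP-D3(BJ)/def2-SVP in the gas phase. Put as a shift, going from B3LYP-D3(BJ)/def2-SVP to M06-2X/6-31G(d)//B3LYP-D3(BJ)/def2-SVP, in electronic energy in the gas phase, raises the barrier, counted from the separated molecules, by 3.5 kcal/mol.

Next, on the same geometries, comes a 20.5 kcal/mol barrier in electronic energy above the separated molecules at ωB97X-D/def2-SVP//B3LYP-D3(BJ)/def2-SVP in the gas phase. The two ends of the step stand at a -35.7 kcal/mol reaction energy in electronic energy between the separate, relaxed molecules of the two sides at ωB97X-D/def2-SVP//B3LYP-D3(BJ)/def2-SVP in the gas phase. As a shift, going from B3LYP-D3(BJ)/def2-SVP to ωB97X-D/def2-SVP//B3LYP-D3(BJ)/def2-SVP, in electronic energy in the gas phase, raises the barrier, counted from the separated molecules, by 3.7 kcal/mol.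

The last entry, again on the same geometries, is a 23.8 kcal/mol barrier in electronic energy above the separated molecules at ωB97M-V/def2-TZVP//B3LYP-D3(BJ)/def2-SVP in the gas phase. The two ends of the step stand at a -30.4 kcal/mol reaction energy in electronic energy between the separate, relaxed molecules of the two sides at ωB97M-V/def2-TZVP//B3LYP-D3(BJ)/def2-SVP in the gas phase. As a shift, going from B3LYP-D3(BJ)/def2-SVP to ωB97M-V/def2-TZVP//B3LYP-D3(BJ)/def2-SVP, in electronic energy in the gas phase, raises the barrier, counted from the separated molecules, by 7.0 kcal/mol.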